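Two bonds form and one breaks in `C[O:2][C:8]CC(F)(F)F.CC[SiH3:9]>>CC[SiH2:9][C@H:8](CC(F)(F)F)[O:2]C`: C8-Si9 and C8-H9 are the new bonds, and Si9-H9 is lost. C8 carries the methoxy oxygen O2 and a trifluoroethyl chain, and in the product it holds Si9, the former H9, O2 and that chain. The second reaction of the pair, `C[O:2][C:8]CC(F)(F)F.C1CC1[SiH3:9]>>C[O:2][C@H:8](CC(F)(F)F)[SiH2:9]C1CC1`, keeps all of this and replaces one group: the ethyl group on Si9 gives way to a cyclopropyl group. The varied group stands directly on a reacting atom, for Si9 gains a bond to C8 and loses its bond to H9.

Three questions are open. How high is the barrier in each member? What happens to the distances around Si9 at the transition state? And what goes with the barrier in this pair?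

As for the energies, here the level is ωB97M-V/def2-TZVP//B3LYP-D3(BJ)/def2-SVP in the gas phase, energies are told in electronic energy and a barrier is measured from the separated molecules, save where something else is named. In the calculation, going from the ethyl member to the cyclopropyl member lowers the barrier in electronic energy above the separated molecules at ωB97M-V/def2-TZVP//B3LYP-D3(BJ)/def2-SVP in the gas phase by 2.0 kcal/mol, from 1.7 kcal/mol to -0.3 kcal/mol.

Each member's transition state comes next. For what follows, by bond order is meant the Wiberg bond order in the IAO basis, by charge the IAO charge, at B3LYP-D3(BJ)/def2-SVP. Where do the two saddle points lie on the path? The transition state is early in both members.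

The varied group stands on Si9. The bond to ask about next is C8-Si9, the new bond at that atom. How long is it in each member? C8-Si9 at the transition state of the ethyl member, 2.25 Å, is shorter than that bond at the transition state of the cyclopropyl member, 2.33 Å. C8-H9, the other new bond, is the next question. C8-H9 at the transition state of the ethyl member, 1.98 Å, is shorter than that bond at the transition state of the cyclopropyl member, 2.06 Å. Then comes Si9-H9, at the atom that carries the varied group: the two members are about the same in the Si9-H9 distance and the charge on Si9, all at the transition state. What charge does H9 carry on its way from Si9 to C8? The charge on H9 at the transition state of the cyclopropyl member, -0.15 e, is more negative than that at the transition state of the ethyl member, -0.12 e.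

Within one member, the bonds can also be set against one another. At the transition state of the ethyl member, C8-Si9 is further along than C8-H9, and Si9-H9 and C8-H9 are about equally far along at the transition state of the ethyl member. Turning to the cyclopropyl member, C8-Si9 is further along than C8-H9 at the transition state of the cyclopropyl member, and Si9-H9 and C8-H9 are about equally far along at the transition state of the cyclopropyl member.

The two steps end in `CC[SiH2][C@H](CC(F)(F)F)OC` and `CO[C@H](CC(F)(F)F)[SiH2]C1CC1`. How do these two ends compare? The reaction energy in electronic energy between the separate, relaxed molecules of the two sides at ωB97M-V/def2-TZVP//B3LYP-D3(BJ)/def2-SVP in the gas phase for the cyclopropyl member, -72.2 kcal/mol, is lower than that for the ethyl member, -65.0 kcal/mol.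

Does the C8-Si9 distance at the transition state go along with the barrier?

In this pair the lower barrier in electronic energy above the separated molecules at ωB97M-V/def2-TZVP//B3LYP-D3(BJ)/def2-SVP in the gas phase goes with the longer C8-Si9 distance at the transition state.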